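Student: How high is the barrier for closing this diene to the four-membered ring, and what does the transition state look like?

Let us begin with what a forecaster could see, and what not. A forecaster was shown the open chain `C/[CH:2]=[C:8](C)\[C:9](O)=[CH:4]/N`, the ring compound `C[C@H:2]1[C:8](C)=[C:9](O)[C@@H:4]1N`, and the bonds that change. No energy, no length and no bond order of the calculation was shown to it. You can read the same things off the drawings yourself. The chain has four reacting carbon atoms, C2, C8, C9 and C4. C2 carries a methyl group, C8 another methyl group, C9 the hydroxyl group and C4 the amino group. C4-C2 forms, and that gives the ring of the product. C8-C2 drops to a single bond, C9-C4 drops to a single bond, and C9-C8 rises to a double bond.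

Now the reasoning from the structures alone. The forecaster reasoned that closing an open diene to such a small ring should cost energy, since the chain would give up its conjugation. It thought that the amino group would stop conjugating once C4 is saturated, and it thought that the hydroxyl group would make up for this only in part. The forecaster argued that donor groups at a turning terminus should ease the opening of the ring, and that they should ease the closure as well. The forecaster concluded that the barrier would lie somewhat under that of an unsubstituted diene. It reasoned that a closure so costly in energy should have its transition state toward the product side, so the two ends were expected to be already close there.

Then comes the calculation, and geometry is the place to start. At the saddle point the reacting atoms form a ring of four atoms, and the motion across it carries a single imaginary frequency of 546i cm-1. The optimised structure has C4-C2 measuring 2.25 Å at the transition state, against C4-C2 measuring 1.57 Å at the product end of the path. On this distance, the blind forecast of 2.12 Å for C4-C2 at the transition state came out 0.13 Å too short, which counts as a hit.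

How far have the bonds come at that point? A word on definitions is needed here: bond orders are Wiberg bond orders in the IAO basis and charges are IAO charges, at B3LYP-D3(BJ)/def2-SVP. The new contact shows a C4-C2 bond order of 0.51 at the transition state. Around the ring one finds a C9-C4 bond order of 1.25, a C9-C8 bond order of 1.48 and a C8-C2 bond order of 1.29. As a share of the whole change, C4-C2 has covered 51% of the way to its product bond order. The path runs in one stage. As to where the saddle point lies along the path, the blind forecast that the transition state would be late does not hold: the transition state is central.

The energies remain, and they need a convention: unless something else is named, an energy here is an electronic energy at ωB97M-V/def2-TZVP on geometries from B3LYP-D3(BJ)/def2-SVP in the gas phase, and a barrier is counted from the minimum at the reactant end of the path. Between the two ends the calculation finds a 4.3 kcal/mol reaction energy in electronic energy between the minima at the two ends of the path at ωB97M-V/def2-TZVP//B3LYP-D3(BJ)/def2-SVP in the gas phase. For the climb itself, the barrier in electronic energy above the minimum at the reactant end of the path in the gas phase, always with the saddle point and the minima on both sides as optimised at B3LYP-D3(BJ)/def2-SVP, comes to 51.3 kcal/mol at B3LYP-D3(BJ)/def2-SVP, 55.3 kcal/mol at M06-2X/def2-TZVP and 53.1 kcal/mol at ωB97M-V/def2-TZVP. The blind forecast of 36.0 kcal/mol for the barrier in electronic energy above the minimum at the reactant end of the path at ωB97M-V/def2-TZVP//B3LYP-D3(BJ)/def2-SVP in the gas phase came out 17.1 kcal/mol too low.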